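Which bonds have to be made and broken between the labelled atoms of `C/[N:4]=[CH:2]/[O:5][c:9]1ccc(F)cn1>>C[N:4]([CH:2]=[O:5])[c:9]1ccc(F)cn1`? As drawn, from left to right, this step is a Chapman rearrangement. Start with the reactant, `C/[N:4]=[CH:2]/[O:5][c:9]1ccc(F)cn1`, and read along its chain of atoms: N4, C2, O5, C9. The bond to be made is C9-N4, and the bond to be broken is C9-O5. How many atoms link N4 and C9 in the reactant? Two, C2 and O5.

What sits at each reacting atom? N4 carries a methyl group and is double-bonded to C2. C2 carries one hydrogen and has a single bond to O5. O5 has two neighbours, C2 and C9. C9 belongs to a six-membered pyridine ring and stands directly next to the ring nitrogen. And where is the fluorine? You find it on the ring carbon opposite C9, three ring bonds away in either direction.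

Now look at the two bonds in the chain that change their order. O5-C2 rises to a double bond. C2-N4 drops to a single bond. The bonds of the ring itself stay off the list of changes, and so does the bond to fluorine.

What is new in the product, `C[N:4]([CH:2]=[O:5])[c:9]1ccc(F)cn1`? N4 now has three single bonds, to the methyl group, to C2 and to the ring carbon C9, while O5 is a carbonyl oxygen on C2, which still bears its hydrogen.

In this class one molecule passes through the saddle point; level, geometries and harmonic frequencies: B3LYP-D3(BJ)/def2-SVP, gas phase; both barriers count from the reactant at its lowest located minimum. The energy that vibrations keep at absolute zero, the zero-point energy, differs between starting point and saddle point: that difference is added. 41.1 kcal/mol in electronic energy, 39.4 kcal/mol with zero-point energy: a correction of -1.7 kcal/mol. Four in five of 127 counted reactions of the class show a correction from -1.9 kcal/mol to -1.4 kcal/mol, median -1.7 kcal/mol. Among these reactions a correction of -1.7 kcal/mol brought the electronic barrier to the one with zero-point energy, within a margin of 0.3 kcal/mol, in at least four cases in five. Here: 41.1 kcal/mol less 1.7 kcal/mol leaves 39.4 kcal/mol, against 39.4 kcal/mol computed: 0.0 kcal/mol apart, inside the margin.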